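In the reactant `O=Cc1c[c:9]([O:3][CH2:4][CH:6]=[CH2:2])[cH:5][cH:1][cH:8]1` an allyl group hangs on the ether oxygen O3, which is bonded to ring carbon C9. The allyl chain runs from the methylene carbon C4 through C6 to the terminal methylene carbon C2. Next to C9 in the six-membered carbon ring stands C5, which carries a hydrogen and is joined on its other side to C1; C8 comes next. A formyl group sits on the ring carbon beyond C8, across the ring from C5. In the product `O=CC1=C[C:9](=[O:3])[C@@H:5]([CH2:2][CH:6]=[CH2:4])[CH:1]=[CH:8]1` the allyl group is attached to the ring by its other end. The bond C5-C2 forms and the bond O3-C4 breaks. Alongside, C9-O3 rises to a double bond, C4-C6 rises to a double bond, and C6-C2 drops to a single bond. The atoms O3, C4, C6, C2, C5 and C9 make up a ring of six at the transition state, and its shape is a boat.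

From the structures alone the forecaster reasoned that this would be a sigmatropic shift running in a single stage, with one transition state and no intermediate. It reasoned that the bond to oxygen would give way ahead of the new carbon-carbon bond, because it thought the breaking bond weak and because the new bond would have to form at a ring carbon reluctant to leave the delocalised ring. The forecaster judged that the dienone would lie well above the ether, so that the transition state should be shifted toward the product side. For the barrier the forecaster thought the boat shape and the lost ring delocalisation would add to the cost, while it thought the formyl group would give some stabilisation on the ring side.

Two conventions are needed for following the path: energies are given in electronic energy at B3LYP-D3(BJ)/def2-SVP in the gas phase, unless something else is named, and a barrier is counted from the minimum at the reactant end of the path. Further, by bond order is meant the Wiberg bond order in the IAO basis, by charge the IAO charge.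

The place to begin is the reactant end, with the eye on the gap between C2 and C5 and on the ether bond: 3% into the stretch of the path in which the bonds change, the electronic energy at B3LYP-D3(BJ)/def2-SVP in the gas phase stands at 15.9 kcal/mol above the minimum at the reactant end of the path; C5-C2 is 2.69 Å long (bond order 0.03), O3-C4 is 1.53 Å long (0.85). What to look at next is the top of the profile. There the calculation finds a barrier in electronic energy above the minimum at the reactant end of the path at B3LYP-D3(BJ)/def2-SVP in the gas phase that comes to 37.9 kcal/mol, and a single-point energy on the same geometry yields a barrier in electronic energy above the minimum at the reactant end of the path at ωB97M-V/def2-TZVP//B3LYP-D3(BJ)/def2-SVP in the gas phase that comes to 44.7 kcal/mol. On the height of the profile, the blind forecast of 37.0 kcal/mol for the barrier in electronic energy above the minimum at the reactant end of the path at B3LYP-D3(BJ)/def2-SVP in the gas phase came out 0.9 kcal/mol too low, which counts as a hit. Where does this summit lie among the bond changes? The transition state comes at 56% of the stretch of the path in which the bonds change. The blind forecast that the transition state would be late does not hold: judged by how far the bond changes have come, the transition state is central.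

Do the two sigma bonds change together or one after the other? O3-C4 is half changed at 37% of the stretch of the path in which the bonds change, whereas C5-C2 is half changed at 65% of that stretch. As for the sequence, the blind forecast that O3-C4 would change before C5-C2 along the path holds: along the path O3-C4 changes before C5-C2. Regarding the number of stages, the forecast that the path would run in one stage holds: the path has a single stage.

What remains is the product end, where the same two distances are to be inspected once again: 98% into the stretch of the path in which the bonds change, the electronic energy at B3LYP-D3(BJ)/def2-SVP in the gas phase stands at 24.6 kcal/mol above the minimum at the reactant end of the path; C5-C2 is 1.68 Å long (bond order 0.86), O3-C4 is 2.56 Å long (0.03).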